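`C1C[N+:3]([O-:8])=[CH:5]C1.C[C:2](CO)=[CH2:7]>>C[C@@:2]1(CO)[C@@H:5]2CCC[N:3]2[O:8][CH2:7]1`

`C1C[N+:3]([O-:8])=[CH:5]C1.CO[C:2](C)=[CH2:7]>>CO[C@@:2]1(C)[C@H:5]2CCC[N:3]2[O:8][CH2:7]1`

Each of the two reactions drawn here, read from left to right, is a 1,3-dipolar cycloaddition of a nitrone to an alkene.

Same in both: the nitrone, a five-membered ring of N3, C5 and three methylene carbons. N3 carries O8 and has a double bond to C5; the formal charges are plus on N3 and minus on O8. The two alkenes also share a terminal methylene carbon, C7, double-bonded to C2, and a methyl group on C2. The bond changes are the same for the two reactions. Two bonds form: C5-C2 and O8-C7. C2-C7 drops to a single bond, and C5-N3 drops to a single bond. The changed group sits on C2, directly on an atom that gains a bond. The hydroxymethyl member has a hydroxymethyl group there, attached to C2 through its carbon, with the hydroxyl oxygen on that carbon. The methoxy member has a methoxy group there, attached to C2 through its oxygen. Each product is a neutral bicycle: a new five-membered ring of N3, O8, C7, C2 and C5 shares the C5-N3 bond with the original ring. In each product C2 carries the methyl group, the changed group, C7 and C5.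

The zero of both barriers is the separated molecules; gaps of 1.0 kcal/mol or less are left uncalled; both levels use one set of geometries, optimised at B3LYP-D3(BJ)/def2-SVP; the numbers compared are electronic energies in the gas phase.

The barriers at B3LYP-D3(BJ)/def2-SVP are 9.6 kcal/mol for the hydroxymethyl member and 15.0 kcal/mol for the methoxy member; the hydroxymethyl member's is the lower by 5.4 kcal/mol.

At B3LYP-D3(BJ)/def2-TZVP the calculation gives 16.5 kcal/mol for the hydroxymethyl member and 21.4 kcal/mol for the methoxy member: the hydroxymethyl member has the lower barrier, by 4.9 kcal/mol.

The change from B3LYP-D3(BJ)/def2-SVP to B3LYP-D3(BJ)/def2-TZVP moves the hydroxymethyl member's barrier by +6.9 kcal/mol and the methoxy member's by +6.4 kcal/mol; taken as the methoxy member's barrier less the hydroxymethyl member's, the gap is +5.4 kcal/mol at B3LYP-D3(BJ)/def2-SVP and +4.9 kcal/mol at B3LYP-D3(BJ)/def2-TZVP, a move of 0.5 kcal/mol.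

Among 348 counted pairs that 443 reactions of the class form, the same change of level moves a barrier by 5.6 kcal/mol in the median and a pair's gap by 0.5 kcal/mol, sizes without sign; eight of ten gaps move by 1.0 kcal/mol or less; taken over the 252 pairs whose gap is called at B3LYP-D3(BJ)/def2-SVP: the same order at B3LYP-D3(BJ)/def2-TZVP in 223, the other order in 2, too close to call in 27; this pair is one of those counted.

If a further pair of this class is in question, the gap at B3LYP-D3(BJ)/def2-SVP carries over to B3LYP-D3(BJ)/def2-TZVP as it is, within 1.0 kcal/mol in eight cases of ten; a barrier by itself moves by 5.6 kcal/mol in the median, at least twice as far as a gap (0.5 kcal/mol); these numbers leave aside how near either level comes to the truth.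

For this pair the gap's move is 0.5 kcal/mol: within the 1.0 kcal/mol that covers eight cases of ten; the order of the two holds, with the hydroxymethyl member the lower at B3LYP-D3(BJ)/def2-SVP as at B3LYP-D3(BJ)/def2-TZVP.

How often such an estimate holds was counted on some computed cases of the class; for further cases it may hold less often.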